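`CC(=O)C(C)(C)[c:8]1[n:4][s:5][c:3](=O)[o:1]1>>CC(=O)C(C)(C)[C:8]#[N+:4][S-:5].O=[C:3]=[O:1]`

`COC(OC)C(C)(C)[c:8]1[n:4][s:5][c:3](=O)[o:1]1>>COC(OC)C(C)(C)[C:8]#[N+:4][S-:5].O=[C:3]=[O:1]`

Taken from left to right as drawn, the one reaction is a loss of carbon dioxide from a 1,3,4-oxathiazol-2-one to a nitrile sulfide and so is the other.

The acetyl member and the dimethoxymethyl member differ in one group: an acetyl group in the one, a dimethoxymethyl group in the other. On the left-hand side of each reaction stands one molecule, a five-membered ring of C8, N4, S5, C3 and O1, with a carbonyl oxygen on C3. C8 bears a carbon that carries two methyl groups and the changed group. On the right-hand side stand two molecules, a nitrile sulfide and carbon dioxide. In both members C8-O1 breaks and S5-C3 breaks, and the ring is open. No pair of atoms unbonded on the left-hand side is bonded on the right-hand side. C8-N4 is drawn there as a triple bond, and C3-O1 rises to a double bond. N4 bears a formal positive charge and S5, now the end atom of the chain, a formal negative charge. Carbon dioxide consists of C3, O1 and the carbonyl oxygen. On each side one carbon, the one with the two methyl groups, stands between the changed group and C8, and the group is two bonds away from C8.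

The four numbers rest on the structures optimised in the gas phase; lower means further towards the negative; at 1.0 kcal/mol or less apart, two reaction energies are too close to call; for both members the reaction energy is taken between the separate, relaxed molecules of the two sides, right-hand side less left-hand side; the level B3LYP-D3(BJ)/def2-SVP and electronic energy are common to the four reaction energies. For the reaction energy in the gas phase the calculation returns 16.4 kcal/mol for the acetyl member and 15.2 kcal/mol for the dimethoxymethyl member; the dimethoxymethyl member's reaction energy is the lower of the two, by 1.2 kcal/mol. Taken in a conductor-like polarizable continuum model of toluene, the reaction energy is 15.0 kcal/mol in the acetyl member's case and 14.0 kcal/mol in the dimethoxymethyl member's; the two differ by 1.0 kcal/mol: too close to call. The difference, the dimethoxymethyl member's reaction energy less the acetyl member's, is what a formal exchange would cost or give: the dimethoxymethyl member's reaction forwards together with the acetyl member's backwards. The acetyl member's reaction energy shifts by -1.4 kcal/mol between the gas phase and the conductor-like model of toluene; the dimethoxymethyl member's shifts by -1.2 kcal/mol; with its sign, the difference is -1.2 kcal/mol before and -1.0 kcal/mol after the change, 0.2 kcal/mol apart. From 157 reactions of this class 189 pairs were formed and counted: this change of medium shifts a reaction energy by 1.2 kcal/mol and the difference within a pair by 0.2 kcal/mol, median sizes; in eight pairs out of ten the difference changes by at most 0.4 kcal/mol; ranking is possible in the gas phase for 50 pairs: in the conductor-like model of toluene the ranking comes out the same in 37, opposite in none, too close to call in 13; this pair was itself counted. If a further pair from the class is to be judged, no correction is applied: the difference in the gas phase is taken over in the conductor-like model of toluene, and eight times out of ten that misses by 0.4 kcal/mol or less; in 37 of the 50 ranked pairs the lower member stays the same; for a single reaction energy the median shift is 1.2 kcal/mol, two times the difference's 0.2 kcal/mol or more; the counts compare one setting with the other and give no verdict on the continuum model. Held against that rule, this pair's difference changes by 0.2 kcal/mol, within the rule's 0.4 kcal/mol; in the gas phase the lower reaction energy belongs to the dimethoxymethyl member; in the conductor-like model of toluene the call is too close.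

How often such an estimate holds was counted on some computed cases of the class; for further cases it may hold less often.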